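What barrier does this hydrogen shift face, and what does its transition state look like? The forecaster could see the structures and the bonds that change in this step, and it could see no number of the calculation. The step is drawn as `C[CH2:10]/[CH:11]=[CH:8]\[CH:1]=[CH:3]/[C:5](F)=[CH2:7]>>C\[CH:10]=[CH:11]/[CH:8]=[CH:1]\[CH:3]=[C:5](\F)[CH3:7]`. As drawn, from left to right, this step is a [1,7]-sigmatropic hydrogen shift.

The structures can be read directly. C10 carries H10, a methyl group and the chain. Five carbons stand between C10 and C7: C11, C8, C1, C3 and C5. C5 carries the fluorine, and C7 is a methylene end. The reactant has its three double bonds at C11-C8, C1-C3 and C5-C7. H10 leaves C10 and arrives at C7, so H10-C10 breaks and H10-C7 forms. In the same step C10-C11, C8-C1 and C3-C5 rise to double bonds, and C11-C8, C1-C3 and C5-C7 drop to single bonds. The product therefore has its three double bonds one position along the chain, and a new methyl group stands on C5 beside the fluorine.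

The forecaster reasoned that the chain would coil into a helix and bring C10 and C7 close together. It reasoned that the helix would be easily reached and that no charge separation would develop. The forecaster expected the fluorine to have little influence. The forecaster judged that these points would fix the barrier in free energy.

The forecaster argued that the new double bond at C10-C11 would be disubstituted and internal. It reasoned that the product would gain this bond in place of a terminal one and would keep full conjugation. It reasoned that the step should therefore release free energy. It concluded that the transition state would be early. The forecaster pictured H10 between the two ends of the helix at that point. The forecaster expected H10-C10 to be stretched there, and it expected H10-C7 to be still longer.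

The answer begins with the energies of the step. Barriers are counted from the reactant at its lowest located minimum; unless something else is named they are given in free energy (low modes after Grimme, 1 M), in the gas phase, at ωB97M-V/def2-TZVP//B3LYP-D3(BJ)/def2-SVP. Comparing the two sides, the calculation finds a -5.3 kcal/mol reaction energy in free energy (low modes after Grimme, 1 M) between the separate, relaxed molecules of the two sides at ωB97M-V/def2-TZVP//B3LYP-D3(BJ)/def2-SVP in the gas phase. For the climb itself the calculation gives a 25.6 kcal/mol barrier in free energy (low modes after Grimme, 1 M) above the reactant at its lowest located minimum at ωB97M-V/def2-TZVP//B3LYP-D3(BJ)/def2-SVP in the gas phase. The blind forecast of 24.0 kcal/mol for the barrier in free energy (low modes after Grimme, 1 M) above the reactant at its lowest located minimum at ωB97M-V/def2-TZVP//B3LYP-D3(BJ)/def2-SVP in the gas phase lies 1.6 kcal/mol under the calculated value and counts as a hit.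

The second part of the answer is the geometry of the saddle point. The path runs in one stage. The bond that breaks starts from an H10-C10 distance of 1.11 Å at the reactant end of the path, and the optimised saddle point has an H10-C10 distance of 1.37 Å at the transition state. The forecast of 1.38 Å for H10-C10 is 0.01 Å longer than the calculated value and counts as a hit. On the other side of the hydrogen, the computed path ends with an H10-C7 distance of 1.10 Å at the product end of the path, and the saddle point has an H10-C7 distance of 1.38 Å at the transition state. The forecast of 1.48 Å for H10-C7 is 0.10 Å longer than the calculated value and counts as a hit.

The third part concerns the electrons in these bonds and along the chain. By bond order is meant the Wiberg bond order in the IAO basis, by charge the IAO charge, at B3LYP-D3(BJ)/def2-SVP. The two bonds to hydrogen carry a bond order of 0.45 for H10-C10 at the transition state and a bond order of 0.45 for H10-C7. The three chain bonds drawn single in the reactant carry a bond order of 1.31 for C10-C11, a bond order of 1.38 for C8-C1 and a bond order of 1.37 for C3-C5. The three drawn double in the reactant carry a bond order of 1.49 for C11-C8, a bond order of 1.45 for C1-C3 and a bond order of 1.35 for C5-C7.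

For the two bonds to hydrogen, H10-C10 has made 51% of its change in bond order, and H10-C7 has made 47% of its change in bond order. On average the two forming and breaking bonds stand at 49% of their change in bond order. The computed path also has a synchronicity of 0.96 at the transition state. At the transition state, H10-C10 and H10-C7 are about equally far along. On the position of the saddle point along the path, the blind forecast that the transition state would be early does not hold: the saddle point is central.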